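`C[C:2]1=[CH:6][CH:9]=[CH:5]C1.C[CH:1]=[O:3]>>C[C@@:2]12C[C@@H:5]([CH:9]=[CH:6]1)[C@H:1](C)[O:3]2`

`COC(=O)[C:2]1=[CH:6][CH:9]=[CH:5]C1.C[CH:1]=[O:3]>>COC(=O)[C@@:2]12C[C@@H:5]([CH:9]=[CH:6]1)[C@H:1](C)[O:3]2`

The two reactions shown share their class: either one, taken from left to right as drawn, is a hetero-Diels-Alder reaction of a diene with a heterodienophile.

One group changes between the two reactions: C2 bears a methyl group in the methyl member and a methoxycarbonyl group in the methoxycarbonyl member. The left-hand side of each reaction has two molecules. One is a cyclopentadiene ring, built from C2, C6, C9, C5 and one methylene carbon, with double bonds C2-C6 and C5-C9. The other is acetaldehyde, whose carbonyl double bond joins C1 to O3. The right-hand side of each reaction has one bicyclic molecule. Two bonds are new there, C5-C1 and C2-O3. A six-membered ring now runs through C2, C6, C9, C5, C1 and O3, and the methylene carbon bridges C2 and C5. C2-C6, C5-C9 and C1-O3 each drop to a single bond, and C9-C6 rises to a double bond. On the left-hand side, the changed group stands on an atom of the C2-C6 double bond. On the right-hand side, it stands on the same atom, now one end of the new C2-O3 bond. The other new bond, C5-C1, lies further off.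

Two reaction energies within 1.0 kcal/mol of each other are too close to call; otherwise the more negative one is named as the lower; neither kind of energy has structures of its own: structures and harmonic frequencies are those of B3LYP-D3(BJ)/def2-SVP; both reaction energies are defined alike: the difference between the separate, relaxed molecules of the two sides, with the left-hand side subtracted; neither the level nor the medium changes: each number is a reaction energy at B3LYP-D3(BJ)/def2-SVP in the gas phase; a molecule's zero-point-corrected energy takes in, beside the electronic energy, the energy that its harmonic vibrations keep at absolute zero.

In electronic energy the methyl member shows a reaction energy of -9.9 kcal/mol, the methoxycarbonyl member one of -1.9 kcal/mol, so that the methyl member lies 8.0 kcal/mol lower.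

The methyl member's reaction energy in the zero-point-corrected energy amounts to -4.6 kcal/mol, the methoxycarbonyl member's to 3.0 kcal/mol: a difference of 7.6 kcal/mol, and the methyl member lies lower.

Run the methoxycarbonyl member's reaction forwards and the methyl member's backwards, on paper: the energy of that exchange is the methoxycarbonyl member's reaction energy less the methyl member's.

The step from electronic energy to the zero-point-corrected energy changes the reaction energy of the methyl member by +5.3 kcal/mol and that of the methoxycarbonyl member by +4.9 kcal/mol; with its sign, the difference is +8.0 kcal/mol before and +7.6 kcal/mol after the change, 0.4 kcal/mol apart.

For this class the count runs over 479 pairs, which draw on 470 reactions: this change of the kind of energy shifts a reaction energy by 5.2 kcal/mol and the difference within a pair by 0.2 kcal/mol, median sizes; in eight pairs out of ten the difference changes by at most 0.4 kcal/mol; a lower member is named in electronic energy in 337 pairs; in the zero-point-corrected energy that member stays lower in 329, gives way in none, and the call is too close in 8; this pair is part of that count.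

On a further pair from this class, take the difference as it stands in electronic energy and use that value in the zero-point-corrected energy: eight pairs out of ten stay within 0.4 kcal/mol; in 329 of the 337 ranked pairs the lower member stays the same; the 0.2 kcal/mol of a difference compares with 5.2 kcal/mol for a reaction energy on its own: at least double; whether the harmonic treatment is right in itself, these counts do not say.

In this pair the difference changes by 0.4 kcal/mol, within the rule's 0.4 kcal/mol; in electronic energy as in the zero-point-corrected energy, the lower reaction energy belongs to the methyl member.

How often such an estimate holds was counted on some computed cases of the class; for further cases it may hold less often.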